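`CC(=O)c1cccc([C:8]#[N+:1][S-:7])c1.CO[CH:2]=[CH2:4]>>CO[C@H:2]1[S:7][N:1]=[C:8](c2cccc(C(C)=O)c2)[CH2:4]1`

`CC(=O)c1cccc([C:8]#[N+:1][S-:7])c1.C[CH:2]=[CH2:4]>>CC(=O)c1cccc([C:8]2=[N:1][S:7][C@H:2](C)[CH2:4]2)c1`

The two reactions shown share their class: either one, taken from left to right as drawn, is a 1,3-dipolar cycloaddition of a nitrile sulfide to an alkene.

Same in both members: the nitrile sulfide on the left-hand side. Its chain runs C8, N1, S7, with a triple bond between C8 and N1, a formal positive charge on N1 and a formal negative charge on S7. C8 carries a benzene ring, and an acetyl group stands meta to it on that ring. The other molecule on the left is an alkene with its double bond between C2 and C4. C4 is a methylene end; C2 has one hydrogen and the varied group.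

On the right-hand side of each reaction stands a single molecule with no formal charges. Its new ring is five-membered. Going round it: S7, N1, C8, C4, C2, and back to S7. Two bonds form, C8-C4 and S7-C2, and these close the ring. No pair of bonded atoms is fully separated on the right. C8-N1 is drawn as a double bond there, in place of the triple bond. C4-C2 drops to a single bond.

The one changed group is on C2: the methoxy member has a methoxy group there, bonded through its oxygen, and the methyl member has a methyl group. C2 is itself an atom whose bonds change. On the left, the group sits on an alkene carbon; on the right, it sits on the ring carbon bonded to S7 and C4.

Lower means further towards the negative; at 1.0 kcal/mol or less apart, two reaction energies are too close to call; both reaction energies are defined alike: the difference between the separate, relaxed molecules of the two sides, with the left-hand side subtracted; only the medium changes; the reaction energies stay electronic and at B3LYP-D3(BJ)/def2-SVP; reactants and products keep their gas-phase structures, and the solvent model is applied to these in a single-point calculation.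

The methoxy member has a reaction energy of -43.9 kcal/mol in the gas phase, the methyl member one of -46.6 kcal/mol; the methyl member's reaction energy is the lower of the two, by 2.7 kcal/mol.

The reaction energies in a conductor-like polarizable continuum model of toluene are -43.1 kcal/mol (the methoxy member) and -45.9 kcal/mol (the methyl member); the difference comes to 2.8 kcal/mol, and the lower value belongs to the methyl member.

Subtracting the methoxy member's reaction energy from the methyl member's gives the energy of a formal exchange: the methyl member's reaction forwards, the methoxy member's backwards.

As the medium changes, the methoxy member's reaction energy shifts by +0.8 kcal/mol, the methyl member's by +0.7 kcal/mol: the difference goes from -2.7 kcal/mol to -2.8 kcal/mol, a change of 0.1 kcal/mol.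

The count for this class covers 1,131 pairs built from 621 reactions: one reaction energy shifts by 1.4 kcal/mol and a pair's difference by 0.4 kcal/mol (median sizes); in eight pairs out of ten the difference changes by 0.8 kcal/mol at most; 879 pairs can be ranked in the gas phase, and in the conductor-like model of toluene the ranking is unchanged in 854, reversed in 1 and lost, as too close, in 24; this pair is part of that count.

Looking ahead to the next pair of this class, the difference in the gas phase is kept as the estimate in the conductor-like model of toluene, with 0.8 kcal/mol either way covering eight cases out of ten; the lower member stays the lower in 854 of 879 pairs that can be ranked; the 0.4 kcal/mol of a difference compares with 1.4 kcal/mol for a reaction energy on its own: at least double; what is measured is the change of medium, not the error of the continuum model.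

In this pair the difference changes by 0.1 kcal/mol, within the rule's 0.8 kcal/mol; the methyl member stays the lower member, in the gas phase and in the conductor-like model of toluene.

How often such an estimate holds was counted on some computed cases of the class; for further cases it may hold less often.

On the same geometries the more reliable ωB97M-V/def2-TZVP gives gas-phase reaction energies of -51.8 kcal/mol for the methoxy member and -54.0 kcal/mol for the methyl member.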